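`O=[S:5]1(=O)[CH2:2][CH:3]=[CH:4][C@H:6]1C1CCCC1>>O=[S:5]=O.C1CCC(/[CH:6]=[CH:4]/[CH:3]=[CH2:2])C1`

`O=[S:5]1(=O)[CH2:2][CH:3]=[CH:4][C@H:6]1c1ccc(Br)cc1>>O=[S:5]=O.Brc1ccc(/[CH:6]=[CH:4]/[CH:3]=[CH2:2])cc1`

Read from left to right, both reactions drawn here are of one class: each is a cheletropic loss of sulfur dioxide from a 3-sulfolene to a diene.

Both reactions start from the same core: a five-membered ring of four carbons and one sulfur, with two oxygens double-bonded to the sulfur and one carbon-carbon double bond in the ring. Going round the ring, S5 is bonded to the methylene carbon C2, C2 is bonded to C3, C3 is double-bonded to C4, C4 is bonded to C6, and C6 is bonded to S5. The reacting atoms carry the same labels in the cyclopentyl member and the 4-bromophenyl member, and the same bonds change in each. C2-S5 breaks and C6-S5 breaks. As drawn, the reaction joins no two atoms that were apart. Within the carbon chain, C2-C3 rises to a double bond, C4-C6 rises to a double bond, and C3-C4 drops to a single bond. The one group that differs sits on C6, an atom that loses a bond to sulfur. In the cyclopentyl member that group is a saturated five-membered carbon ring. In the 4-bromophenyl member it is a benzene ring with bromine on the carbon opposite the point of attachment. The products are sulfur dioxide and a diene whose four-carbon chain runs C2, C3, C4, C6, with the group on C6.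

Each structure is the one optimised at B3LYP-D3(BJ)/def2-SVP, whatever the level of its energy; either member's barrier starts from the reactant at its lowest located minimum; which barrier is the lower is said only for gaps over 1.0 kcal/mol; electronic energy and the gas phase apply to every barrier here.

At B3LYP-D3(BJ)/def2-SVP the barrier is 18.2 kcal/mol for the cyclopentyl member and 15.7 kcal/mol for the 4-bromophenyl member, a gap of 2.5 kcal/mol with the 4-bromophenyl member as the lower.

At B3LYP-D3(BJ)/def2-TZVP one finds a barrier of 22.1 kcal/mol for the cyclopentyl member and of 19.6 kcal/mol for the 4-bromophenyl member, a gap of 2.5 kcal/mol with the 4-bromophenyl member as the lower.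

Set against B3LYP-D3(BJ)/def2-SVP, B3LYP-D3(BJ)/def2-TZVP moves the cyclopentyl member's barrier by +3.9 kcal/mol and the 4-bromophenyl member's by +3.9 kcal/mol; the gap, the 4-bromophenyl member's barrier less the cyclopentyl member's, stays at -2.5 kcal/mol: unchanged to the tenth.

Across 438 counted pairs of 294 reactions in this class, the median size of a barrier's move is 4.9 kcal/mol, that of a gap's move 0.5 kcal/mol; 1.2 kcal/mol or less is the move of eight gaps in ten; among the 266 pairs with a called gap at B3LYP-D3(BJ)/def2-SVP the order is the same at B3LYP-D3(BJ)/def2-TZVP for 223, the other way round for none and too close to call for 43; this pair is among those counted.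

Where a further pair of the class comes in, the gap at B3LYP-D3(BJ)/def2-SVP stands for the gap at B3LYP-D3(BJ)/def2-TZVP, give or take 1.2 kcal/mol in eight cases of ten; a single barrier is another matter: its median move, 4.9 kcal/mol, is at least twice the gap's, 0.5 kcal/mol; these numbers leave aside how near either level comes to the truth.

This pair's own move of the gap, 0.0 kcal/mol, lies within the 1.2 kcal/mol that covers eight cases of ten; and the order stands: the lower barrier is the 4-bromophenyl member's at B3LYP-D3(BJ)/def2-SVP and at B3LYP-D3(BJ)/def2-TZVP.

How often such an estimate holds was counted on some computed cases of the class; for further cases it may hold less often.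

The barriers are better taken from ωB97M-V/def2-TZVP, which on the same geometries gives 30.9 kcal/mol for the cyclopentyl member and 29.4 kcal/mol for the 4-bromophenyl member.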